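Which bonds change when this nitrile sulfide meets the alkyne, and what can I say about the barrier of the step?

Let us take it slowly and read the groups at the reacting atoms off the drawing: `O=Cc1ccc([C:2]#[N+:3][S-:8])cc1.Br[C:7]#[CH:5]>>O=Cc1ccc(-[c:2]2[n:3][s:8][c:7](Br)[cH:5]2)cc1`.

As drawn, from left to right, this step is a 1,3-dipolar cycloaddition of a nitrile sulfide to an alkyne.

C2 carries a benzene ring, and that ring has a formyl group at the position para to C2. C2 is triply bonded to N3, which bears a formal plus charge, and N3 is bonded to S8, which bears a formal minus charge. In the other molecule, C7 carries the bromine and C5 carries a hydrogen, with the triple bond C5-C7 between them. Two bonds form in this step: C2-C5 joins the nitrile sulfide carbon to the alkyne carbon that bears hydrogen, and S8-C7 joins the sulfur to the alkyne carbon that bears bromine. The product is a five-membered ring of C2, N3, S8, C7 and C5, drawn with no formal charges. C2-N3 and C5-C7, triple bonds in the reactants, are drawn there as ring bonds.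

Every barrier is taken from the separated molecules; the level is B3LYP-D3(BJ)/def2-SVP throughout, and the kind of energy is electronic; no structure was relaxed in a solvent model: each such model acts on the gas-phase geometries as they are.

This step's barrier stands at 8.1 kcal/mol in the gas phase and at 9.2 kcal/mol in a conductor-like polarizable continuum model of toluene: a change of +1.1 kcal/mol.

Looking at all 413 counted steps of this class, the same change of medium shifts the barrier by +1.3 kcal/mol in the median, and by +1.0 kcal/mol to +2.0 kcal/mol in eight of ten; this step is one of the counted; it lies within that span.

Turning to a further step of this class, the estimate of the barrier in the conductor-like model of toluene is the value in the gas phase plus 1.3 kcal/mol, plus or minus 0.7 kcal/mol (so far does the span reach from its median); no error of a continuum model is in that margin, only the spread of the shift; with 0.7 kcal/mol of margin on 1.3 kcal/mol, eight cases of ten share the sign of the shift, while its size runs from +1.0 kcal/mol to +2.0 kcal/mol.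

Taking this step as the case, 8.1 kcal/mol plus 1.3 kcal/mol is 9.4 kcal/mol; computed in the conductor-like model of toluene, the barrier is 9.2 kcal/mol; the two lie 0.2 kcal/mol apart, inside the margin; with nothing added the gap would be 1.1 kcal/mol.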